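`CC(=O)[CH:8]=[N+:2]=[N-:3].CC[C:7](C)=[CH2:4]`

Two bonds have to be made, C8-C4 and N3-C7. I take nothing beyond that on trust until a number stands behind it.

The partners are `CC(=O)[CH:8]=[N+:2]=[N-:3]` and `CC[C:7](C)=[CH2:4]`. In the diazo compound, C8 carries the acetyl group and a hydrogen, and it is joined to N2, which is joined to the terminal N3. In the alkene, C4 is the methylene end, and C7 carries a methyl and an ethyl group. The product is `CC[C@:7]1(C)[N:3]=[N:2][C@@H:8](C(C)=O)[CH2:4]1`, a ring of five members as drawn. C8 is bonded to C4 there, and N3 is bonded to C7. The drawing also shows what is given up. C8-N2 drops to a single bond. C4-C7 drops to a single bond. Between the two nitrogens a double bond stands on both sides of the arrow, and I leave that bond alone. At the transition state the reacting atoms form a ring of five atoms, and the acetyl carbonyl group is s-trans to the reacting C8-N2 double bond.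

What has to be known? How high is the barrier? Where on the path does the transition state lie? Has one of the two new bonds come further than the other at that place? Does the path run through in one go or with a pause?

None of this can be asked until the terms are fixed. On energies, barriers are counted from the complex of the two partners; unless something else is named they are given in electronic energy, in the gas phase, at B3LYP-D3(BJ)/def2-SVP. On the bonds, bond orders are Wiberg bond orders in the IAO basis and charges are IAO charges.

I start at the reactant end and look at the two gaps that have to close, from C8 to C4 and from N3 to C7. In the calculation, at 4% of the stretch of the path in which the bonds change the electronic energy at B3LYP-D3(BJ)/def2-SVP in the gas phase is 11.4 kcal/mol above the complex of the two partners, with C8-C4 at 2.61 Å (bond order 0.06), N3-C7 at 2.54 Å (0.06).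

The next thing to look at is the same pair of distances, further toward the product, with the energy beside them. There, at 49% of that stretch the energy is 19.2 kcal/mol, with C8-C4 at 2.11 Å (bond order 0.52), N3-C7 at 2.12 Å (0.45).

Where does each bond stand in its own change? The computed bond orders say that C8-C4 reaches half of its change at 48% of the stretch of the path in which the bonds change, and that N3-C7 reaches half of its change at 52% of that stretch.

Where is the top of the path? According to the computed profile, the transition state comes at 39% of that stretch. Judged by how far the bond changes have come, the transition state is early.

Is one new bond further on than the other at that place? The bond orders settle it: at the transition state, C8-C4 and N3-C7 are about equally far along.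

Is there a pause anywhere on the way? Followed from end to end, the path runs in one stage.

That leaves the height of the barrier. The path's own top gives a barrier in electronic energy above the complex of the two partners at B3LYP-D3(BJ)/def2-SVP in the gas phase that comes to 20.8 kcal/mol. One model alone is thin ground for a sceptic, and a second one on the same geometries yields a barrier in electronic energy above the complex of the two partners at ωB97M-V/def2-TZVP//B3LYP-D3(BJ)/def2-SVP in the gas phase that comes to 23.6 kcal/mol.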